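I read the step as drawn: `[CH:6]#[N+:4][NH-:3].COC(OC)[C:8](C)=[CH2:9]>>COC(OC)[C@@:8]1(C)[CH:6]=[N:4][NH:3][CH2:9]1`. C6 carries one hydrogen and its link to N4. N3 carries one hydrogen and the formal negative charge. N4, between them, carries the formal positive charge. On the other molecule, C9 is a bare methylene end. C8 bears a methyl group and a carbon that holds two methoxy groups, and C8 has no hydrogen.

Now the bonds. C6-C8 forms. N3-C9 forms. That makes two new bonds. C8-C9 drops to a single bond. C6-N4 is drawn triple on the left and double on the right. I walk around the product: C8, C6, N4, N3, C9, and back to C8. That is a ring of five atoms.

The step drawn here, read from left to right, is a 1,3-dipolar cycloaddition of a nitrile imine to an alkene.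

I pin down the structures next. The saddle point and the minima on both sides were optimised at B3LYP-D3(BJ)/def2-SVP. Every other level here is a single point on those geometries. At the saddle point the reacting atoms form a ring of five atoms.

Three questions stay open. What does a change of level do to the barrier of this one saddle point? How high is the barrier at each level? What is the reaction energy at each level?

I settle the terms now. Energies are given in electronic energy at B3LYP-D3(BJ)/def2-SVP in the gas phase and a barrier is counted from the separated molecules, unless something else is named.

I take the shifts one level at a time. From B3LYP-D3(BJ)/def2-SVP to PBE0-D3(BJ)/def2-TZVP//B3LYP-D3(BJ)/def2-SVP the barrier, counted from the separated molecules, rises by 1.9 kcal/mol; both barriers are in electronic energy in the gas phase. On to the remaining level. From B3LYP-D3(BJ)/def2-SVP to ωB97X-D/def2-SVP//B3LYP-D3(BJ)/def2-SVP the barrier, counted from the separated molecules, rises by 2.5 kcal/mol; both barriers are in electronic energy in the gas phase.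

Now I turn to the barriers themselves, in the same order. Level after level on the same structures (the saddle point and the minima on both sides, from B3LYP-D3(BJ)/def2-SVP), the barrier in electronic energy above the separated molecules in the gas phase reads 6.1 kcal/mol at B3LYP-D3(BJ)/def2-SVP, 8.0 kcal/mol at PBE0-D3(BJ)/def2-TZVP and 8.6 kcal/mol at ωB97X-D/def2-SVP.

That settles the saddle point, and I move to the two ends of the step. I keep the same order of levels. The step has a -62.1 kcal/mol reaction energy at B3LYP-D3(BJ)/def2-SVP in the gas phase, in electronic energy, between the separate, relaxed molecules of the two sides. Next comes a -65.9 kcal/mol reaction energy at PBE0-D3(BJ)/def2-TZVP//B3LYP-D3(BJ)/def2-SVP in the gas phase, in electronic energy, between the separate, relaxed molecules of the two sides. The final entry is a -71.2 kcal/mol reaction energy at ωB97X-D/def2-SVP//B3LYP-D3(BJ)/def2-SVP in the gas phase, in electronic energy, between the separate, relaxed molecules of the two sides.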